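The groups on the reacting atoms can be read directly from `C/[N:8]=[N+:4](\C)[N-:9]C(=O)C(F)(F)F.C/[CH:5]=[CH:2]/OC(F)(F)F>>C[N:8]1[N:4](C)[N:9](C(=O)C(F)(F)F)[C@H:5](C)[C@H:2]1OC(F)(F)F`. On the left, N8 carries a methyl group and a double bond to N4, which holds the other methyl group and the formal positive charge. N9 holds the formal negative charge and the trifluoroacetyl group. In the alkene `C/[CH:5]=[CH:2]/OC(F)(F)F`, C2 bears the trifluoromethoxy group and C5 a methyl group.

As drawn, from left to right, this step is a 1,3-dipolar cycloaddition of an azimine to an alkene.

As drawn, N8-C2 and N9-C5 are the two new bonds, while N8-N4 and C2-C5 each drop to a single bond. The product ring holds five atoms: N8, N4, N9, C5 and C2.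

The forecaster argued that the trifluoroacetyl group on N9 would damp the nucleophilic character of the dipole. The forecaster reasoned that the trifluoromethoxy group on C2 would weaken the donor ability of the alkene. The electronic match should then be only moderate. A barrier above that of a well-matched pairing was expected. The weak nitrogen-nitrogen single bonds of the product should limit the gain, and some delocalization of the acyl-stabilized anion would be lost. A downhill reaction was expected.

What follows is electronic energy at ωB97M-V/def2-TZVP on geometries from B3LYP-D3(BJ)/def2-SVP in the gas phase wherever nothing else is named, with each barrier counted from the separated molecules. The calculation locates an endo transition state with a ring of five reacting atoms, and it has a barrier of 15.5 kcal/mol in electronic energy above the separated molecules at ωB97M-V/def2-TZVP//B3LYP-D3(BJ)/def2-SVP in the gas phase. Endo and exo go by the alkene's methyl group here, and not by its ether group. The blind forecast of 18.0 kcal/mol for the barrier in electronic energy above the separated molecules at ωB97M-V/def2-TZVP//B3LYP-D3(BJ)/def2-SVP in the gas phase lies 2.5 kcal/mol over the calculated value.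

The kind of energy is the next question. Next comes a barrier of 16.7 kcal/mol in electronic energy with zero-point energy above the separated molecules at ωB97M-V/def2-TZVP//B3LYP-D3(BJ)/def2-SVP in the gas phase. Enthalpy follows, with a barrier of 16.1 kcal/mol in enthalpy above the separated molecules at ωB97M-V/def2-TZVP//B3LYP-D3(BJ)/def2-SVP in the gas phase. For the free energy, the calculation has a barrier of 32.1 kcal/mol in free energy (low modes after Grimme, 1 atm) above the separated molecules at ωB97M-V/def2-TZVP//B3LYP-D3(BJ)/def2-SVP in the gas phase. The standard state of a free energy names the reference at which each species is counted: a fixed pressure for a gas, a fixed molar concentration for a dissolved species. Referred to the molar standard state, the same treatment gives a barrier of 30.2 kcal/mol in free energy (low modes after Grimme, 1 M) above the separated molecules at ωB97M-V/def2-TZVP//B3LYP-D3(BJ)/def2-SVP in the gas phase.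

The same geometries can also be taken to other levels of theory. Set side by side, the barrier in electronic energy above the separated molecules in the gas phase, always with the saddle point and the minima on both sides as optimised at B3LYP-D3(BJ)/def2-SVP, comes to 6.8 kcal/mol at B3LYP-D3(BJ)/def2-SVP, 12.9 kcal/mol at M06-2X/6-311+G(d,p), 6.8 kcal/mol at PBE0-D3(BJ)/def2-SVP, 14.4 kcal/mol at PBE0-D3(BJ)/def2-TZVP and 15.5 kcal/mol at ωB97M-V/def2-TZVP.

Continuum solvent comes last, where going from the gas phase to the SMD (solvation model based on density) continuum model of acetonitrile at B3LYP-D3(BJ)/def2-SVP, in electronic energy, raises the barrier, counted from the separated molecules, by 2.9 kcal/mol.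

The step leads to the product ring. The path closes with a -35.9 kcal/mol reaction energy in electronic energy between the minima at the two ends of the path at ωB97M-V/def2-TZVP//B3LYP-D3(BJ)/def2-SVP in the gas phase. The separated sides show a -50.5 kcal/mol reaction energy in electronic energy between the separate, relaxed molecules of the two sides at ωB97M-V/def2-TZVP//B3LYP-D3(BJ)/def2-SVP in the gas phase. The blind forecast of -30.0 kcal/mol for the reaction energy in electronic energy between the separate, relaxed molecules of the two sides at ωB97M-V/def2-TZVP//B3LYP-D3(BJ)/def2-SVP in the gas phase lies 20.5 kcal/mol over the calculated value.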